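You start with what the forecaster had: the structures, the bonds that change and the question asked, with no number from the calculation. Here is the step: `Cc1[c:3]([O-:9])nc(n(c1)[C@H]1OCC=CC1=O)=O.[Br:7][CH2:1]C=C>>C([CH2:1][O:9][c:3]1nc(=O)n([C@H]2OCC=CC2=O)cc1C)=C.[Br-:7]`. In kind, the step is an SN2 attack on an alkyl halide by an aryloxide.

Read the drawing with me. The substrate has a six-membered ring with two nitrogens, and its C3 bears O9, which carries the negative charge. A methyl group stands on the ring carbon next to C3. One ring nitrogen bears a second six-membered ring, which holds an oxygen atom and a ketone. The allyl bromide is a three-carbon chain with a terminal double bond, and its methylene end C1 bears Br7. As drawn, O9-C1 forms and C1-Br7 breaks.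

What barrier would you guess from that alone? The forecaster pictured O9 attacking C1 from the back side as bromide left. The forecaster reasoned that the charge on O9 was shared over the ring, which should make O9 a weak nucleophile. The forecaster thought that the second ring would pull further density away. Attack should also cost part of the anion's delocalization. On the other side, the neighbouring pi bond of the allyl group should help at the saddle point, and bromide should be a good leaving group. The barrier was expected to come from the balance of these effects. And the geometry? The forecaster reasoned that a weak nucleophile should give a roughly central transition state, with C1-Br7 stretched and O9-C1 longer than in the product.

Now to the numbers. OrbMol v2 (a neural network potential) produced both geometries and energies. Numbers mean gas-phase free energy (298 K and 1 atm, low modes after Grimme), measured from the two partners' complex, except where stated.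

How high is the barrier, then? The calculation arrives at a barrier of 16.8 kcal/mol. The blind guess of 13.0 kcal/mol for the barrier lies 3.8 kcal/mol under the calculated value. The barrier comes from a single starting conformer.

Next, look inside the transition state. GFN2-xTB supplied the Wiberg bond orders and the charges. The atoms at the reacting carbon form an angle, and the optimised structure has O9-C1-Br7 at 164° at the saddle point. Where does the charge lie? The substrate has given up charge at the transition state, and the allyl bromide has taken up charge at the saddle point. The bonds around O9 and C1 carry an O9-C1 bond order of 0.30 in the transition state, a C1-Br7 bond order of 0.45 and a C3-O9 bond order of 1.45.

What about the lengths? For the bond that forms, you find an O9-C1 separation of 1.44 Å at the path's product end and O9-C1 measuring 2.03 Å at the saddle point. The forecast of 2.02 Å for O9-C1 is 0.01 Å shorter than the calculated value. On the bromine side, you have C1-Br7 at 1.99 Å at the reactant end of the path and C1-Br7 measuring 2.53 Å at the transition state. The forecast of 2.42 Å for C1-Br7 is 0.11 Å shorter than the calculated value. The potential approximates ωB97M-V/def2-TZVPD.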